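`Cl[C:5]#[N+:1][N-:6]c1ccccc1.C[C:8]#[C:7]c1ccoc1`

Five atoms make up the ring in which the bonds change: C5, N1 and N6 from one partner, C7 and C8 from the other. The reaction as drawn is `Cl[C:5]#[N+:1][N-:6]c1ccccc1.C[C:8]#[C:7]c1ccoc1>>C[c:8]1[c:5](Cl)[n:1][n:6](-c2ccccc2)[c:7]1-c1ccoc1`. As drawn, from left to right, this step is a 1,3-dipolar cycloaddition of a nitrile imine to an alkyne.

Take the partners one at a time. In `Cl[C:5]#[N+:1][N-:6]c1ccccc1` the chain runs C5, N1, N6. C5 carries the chlorine and is drawn with a triple bond to N1, which has the formal positive charge; N6 has the formal negative charge and carries the phenyl ring. In `C[C:8]#[C:7]c1ccoc1` the triple bond is C8-C7: C8 carries the methyl group and C7 carries the furan ring. The drawn product `C[c:8]1[c:5](Cl)[n:1][n:6](-c2ccccc2)[c:7]1-c1ccoc1` keeps each of these groups on its atom: chlorine on C5, methyl on C8, furan on C7, phenyl on N6. Its new ring runs N1, N6, C7, C8, C5 and back to N1. Two bonds form to close it, C5-C8 and N6-C7. C5 meets C8 and N6 meets C7, so the carbon with the chlorine ends up next to the carbon with the methyl group, and the carbon with the furan ring ends up next to the nitrogen with the phenyl ring.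

Three things are open: how high the barrier is, where the transition state sits, and how the two new bonds share the work. Before any number, the terms: unless something else is named, barriers are counted from the complex of the two partners and given in electronic energy, in the gas phase, at B3LYP-D3(BJ)/def2-SVP. Bond orders are Wiberg bond orders in the IAO basis.

Look at the distance between C5 and C8 and the one between N6 and C7: once 1% of the stretch of the path in which the bonds change lies behind, the electronic energy at B3LYP-D3(BJ)/def2-SVP in the gas phase has come to 6.8 kcal/mol above the complex of the two partners; C5-C8 measures 2.57 Å (bond order 0.09), N6-C7 measures 2.84 Å (0.05).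

How high is the barrier to forming C5-C8 and N6-C7? For these two bonds the climb comes out as a barrier of 7.9 kcal/mol at B3LYP-D3(BJ)/def2-SVP in the gas phase, in electronic energy, above the complex of the two partners. Beside it stands a barrier of 11.4 kcal/mol at ωB97M-V/def2-TZVP//B3LYP-D3(BJ)/def2-SVP in the gas phase, in electronic energy, above the complex of the two partners.

Where does the transition state for closing C5-C8 and N6-C7 lie? The transition state lies at 13% of the stretch of the path in which the bonds change. How far have the two forming bonds got at that point? The two forming bonds have made 12% of their change in bond order at the transition state, on average: by that measure (under 40% early, over 60% late) it is early; where it lies on the way, in per cent of the stretch, is another measure.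

Do C5-C8 and N6-C7 change together or one after the other? Along the path N6-C7 lags behind C5-C8. C5-C8 has made half of its change by 37% of the stretch of the path in which the bonds change, and N6-C7 has made half of its change by 64% of that stretch. The path runs in one stage.

The same atoms, C5, C8, N6 and C7, are the ones to look at again: once 99% of the stretch of the path in which the bonds change lies behind, the electronic energy at B3LYP-D3(BJ)/def2-SVP in the gas phase has come to 79.4 kcal/mol below the complex of the two partners; C5-C8 measures 1.44 Å (bond order 1.22), N6-C7 measures 1.43 Å (1.13). From the point at 99% of that stretch the energy has 21.1 kcal/mol yet to fall to the minimum at the product end of the path. The calculation gives the step a -100.5 kcal/mol reaction energy at B3LYP-D3(BJ)/def2-SVP in the gas phase, in electronic energy, between the minima at the two ends of the path.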